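How high is the barrier for this step, and which number should I quote for it?

Start with what the drawing shows: `[CH3:4][OH:1].C[C@H](C1OCCO1)[CH:3]=[O:7]>>[CH2:4]=[O:1].C[C@H](C1OCCO1)[CH2:3][OH:7]`. On the left stands methanol, where C4 carries O1 and H4, and O1 carries H1. Beside it stands an aldehyde: C3 is double-bonded to O7 and joined to a carbon bearing a methyl group and a ring. That ring is a five-membered cyclic acetal with two oxygens. Across the arrow, H4-C3 and H1-O7 form, while H4-C4 and O1-H1 break. C4-O1 rises to a double bond and C3-O7 drops to a single bond.

As drawn, from left to right, this step is an uncatalysed transfer of two hydrogens from an alcohol to a carbonyl group.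

From the structures alone, a forecaster reasoned as follows. The forecaster reasoned that with no metal or acid present the whole cost had to be paid in one motion. It thought that one cyclic geometry could not be ideal for both moving hydrogens. The forecaster inferred a figure for the barrier from this. The forecaster argued that formaldehyde would be a poor carbonyl to form without any alkyl group. One would expect the consumed aldehyde to enjoy stabilisation from its alkyl substituent. The new primary alcohol should gain little over methanol. The forecaster concluded that the exchange would be uphill.

Now we need a convention: energies are given in electronic energy at ωB97M-V/def2-TZVP//B3LYP-D3(BJ)/def2-SVP in the gas phase, unless something else is named, and a barrier is counted from the separated molecules. With that agreed, the calculation finds a barrier of 28.8 kcal/mol in electronic energy above the separated molecules at ωB97M-V/def2-TZVP//B3LYP-D3(BJ)/def2-SVP in the gas phase. The blind forecast of 38.0 kcal/mol for the barrier in electronic energy above the separated molecules at ωB97M-V/def2-TZVP//B3LYP-D3(BJ)/def2-SVP in the gas phase lies 9.2 kcal/mol over the calculated value.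

That figure is one kind of energy, so let us walk through the others, starting from the bare electronic energy. Zero-point energy comes in next, with a barrier of 26.7 kcal/mol in electronic energy with zero-point energy above the separated molecules at ωB97M-V/def2-TZVP//B3LYP-D3(BJ)/def2-SVP in the gas phase.

The enthalpy of activation is the heat content of the saddle point minus that of the starting molecules, with zero-point and thermal motion included. Enthalpy gives a barrier of 25.5 kcal/mol in enthalpy above the separated molecules at ωB97M-V/def2-TZVP//B3LYP-D3(BJ)/def2-SVP in the gas phase. Free energy brings a barrier of 38.6 kcal/mol in free energy (harmonic, 1 atm) above the separated molecules at ωB97M-V/def2-TZVP//B3LYP-D3(BJ)/def2-SVP in the gas phase. The low modes, treated the other way, give a barrier of 39.0 kcal/mol in free energy (low modes after Grimme, 1 atm) above the separated molecules at ωB97M-V/def2-TZVP//B3LYP-D3(BJ)/def2-SVP in the gas phase. A change of standard state gives a barrier of 36.7 kcal/mol in free energy (harmonic, 1 M) above the separated molecules at ωB97M-V/def2-TZVP//B3LYP-D3(BJ)/def2-SVP in the gas phase. With both changes in place, the saddle point shows a barrier of 37.1 kcal/mol in free energy (low modes after Grimme, 1 M) above the separated molecules at ωB97M-V/def2-TZVP//B3LYP-D3(BJ)/def2-SVP in the gas phase.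

Now keep the geometries and swap the method. With the saddle point and the minima on both sides kept as optimised at B3LYP-D3(BJ)/def2-SVP, the barrier in electronic energy above the separated molecules in the gas phase comes to 19.4 kcal/mol at B3LYP-D3(BJ)/def2-SVP, 23.4 kcal/mol at B3LYP-D3(BJ)/6-31G(d), 27.6 kcal/mol at M06-2X/6-311+G(d,p), 28.0 kcal/mol at ωB97X-D/def2-TZVP and 28.8 kcal/mol at ωB97M-V/def2-TZVP. Take the shifts against the geometry's own level one by one. In electronic energy in the gas phase, the change from B3LYP-D3(BJ)/def2-SVP to B3LYP-D3(BJ)/6-31G(d)//B3LYP-D3(BJ)/def2-SVP raises the barrier, counted from the separated molecules, by 4.0 kcal/mol. Next, in electronic energy in the gas phase, the change from B3LYP-D3(BJ)/def2-SVP to M06-2X/6-311+G(d,p)//B3LYP-D3(BJ)/def2-SVP raises the barrier, counted from the separated molecules, by 8.2 kcal/mol. And in electronic energy in the gas phase, the change from B3LYP-D3(BJ)/def2-SVP to ωB97X-D/def2-TZVP//B3LYP-D3(BJ)/def2-SVP raises the barrier, counted from the separated molecules, by 8.6 kcal/mol.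

Last, let us see where the step leads. The path ends with a reaction energy of 5.4 kcal/mol in electronic energy between the minima at the two ends of the path at ωB97M-V/def2-TZVP//B3LYP-D3(BJ)/def2-SVP in the gas phase. The geometry's level gives a reaction energy of 6.3 kcal/mol in electronic energy between the minima at the two ends of the path at B3LYP-D3(BJ)/def2-SVP in the gas phase. The two sides show a reaction energy of 2.1 kcal/mol in electronic energy between the separate, relaxed molecules of the two sides at ωB97M-V/def2-TZVP//B3LYP-D3(BJ)/def2-SVP in the gas phase. The blind forecast of 5.0 kcal/mol for the reaction energy in electronic energy between the separate, relaxed molecules of the two sides at ωB97M-V/def2-TZVP//B3LYP-D3(BJ)/def2-SVP in the gas phase lies 2.9 kcal/mol over the calculated value.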